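Take `C[C@H:7](O)[N+:5]([O-:8])=[CH2:2]>>C[CH:7](O)[CH2:2][N:5]=[O:8]`: the bond C7-C2 has to form and the bond C7-N5 has to break. Read from the drawing, C7, with its methyl and hydroxyl groups, leaves N5 and ends up on C2. Two further changes belong to the same step: N5-O8 rises to a double bond and C2-N5 drops to a single bond. What shape does the path pass through? At the saddle point three of the four labelled atoms form a ring, and a bond that changes lies outside it.

A sceptic next asks where that saddle point came from. It and the minima on both sides were optimised at B3LYP-D3(BJ)/def2-SVP. The energies at B3LYP/def2-SVP and at ωB97M-V/def2-TZVP are single points on those geometries. So a barrier quoted for this step is a barrier at some named level, and several things remain open. What does the dispersion term do to it? What does a change of level do to it? How high is it at each level? And where do the two ends of the path stand against each other?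

What follows is electronic energy at B3LYP-D3(BJ)/def2-SVP in the gas phase wherever nothing else is named, with each barrier counted from the minimum at the reactant end of the path.

The dispersion term has to be settled before anything else. At B3LYP-D3(BJ)/def2-SVP, in electronic energy, the D3(BJ) dispersion term moves the barrier, counted from the minimum at the reactant end of the path, by 0.5 kcal/mol, which counts as about the same. The next thing to know is what a change of level does. Going from B3LYP-D3(BJ)/def2-SVP to ωB97M-V/def2-TZVP//B3LYP-D3(BJ)/def2-SVP, in electronic energy in the gas phase, raises the barrier, counted from the minimum at the reactant end of the path, by 2.9 kcal/mol.

Those are differences, and a reader also needs the barriers themselves. For the structures as optimised, the step carries a 54.8 kcal/mol barrier in electronic energy above the minimum at the reactant end of the path at B3LYP-D3(BJ)/def2-SVP in the gas phase. The single point from the first of the other two levels brings a 55.3 kcal/mol barrier in electronic energy above the minimum at the reactant end of the path at B3LYP/def2-SVP//B3LYP-D3(BJ)/def2-SVP in the gas phase. The single point from the second brings a 57.7 kcal/mol barrier in electronic energy above the minimum at the reactant end of the path at ωB97M-V/def2-TZVP//B3LYP-D3(BJ)/def2-SVP in the gas phase.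

One question remains, and it concerns the minima at the two ends of the path: what separates them? For the structures as optimised, the calculation finds a reaction energy in electronic energy between the minima at the two ends of the path at B3LYP-D3(BJ)/def2-SVP in the gas phase that comes to 10.5 kcal/mol. The first single point brings a reaction energy in electronic energy between the minima at the two ends of the path at B3LYP/def2-SVP//B3LYP-D3(BJ)/def2-SVP in the gas phase that comes to 10.5 kcal/mol. The second brings a reaction energy in electronic energy between the minima at the two ends of the path at ωB97M-V/def2-TZVP//B3LYP-D3(BJ)/def2-SVP in the gas phase that comes to 6.0 kcal/mol.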